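`C[C:8]1=[C:5](c2ccncc2)[CH2:4][C:1](=[O:3])[CH2:6]1>>C[C:8]([C:5](c1ccncc1)=[CH2:4])=[CH2:6].[C-:1]#[O+:3]`

`C[C:8]1=[C:5](c2ncco2)[CH2:4][C:1](=[O:3])[CH2:6]1>>C[C:8]([C:5](c1ncco1)=[CH2:4])=[CH2:6].[C-:1]#[O+:3]`

Each of the two reactions drawn here, read from left to right, is a cheletropic loss of carbon monoxide from a cyclic ketone to a diene.

Both the 4-pyridyl member and the oxazol-2-yl member start from the same core, a five-membered cyclic ketone with one ring double bond and a methyl group on that double bond. Round the ring from the carbonyl carbon C1, which bears O3, come the methylene carbon C4, the alkene carbons C5 and C8, and the methylene carbon C6; the methyl group stands on C8. In both reactions C4-C1 and C6-C1 break, and no bond forms between atoms that were apart. C4-C5 rises to a double bond, C8-C6 rises to a double bond, C1-O3 rises to a triple bond, and C5-C8 drops to a single bond. The one group that is changed stands on C5: in the 4-pyridyl member it is a pyridine ring joined through the carbon opposite its nitrogen, and in the oxazol-2-yl member an oxazole ring joined through the carbon between its nitrogen and oxygen. C5 is itself an atom whose two ring bonds change, and it stands next to C4, an end of the breaking bond C4-C1. The products are carbon monoxide, made of C1 and O3, and an open-chain diene with methylene ends at C4 and C6, the changed group on C5 and the methyl group on C8.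

No lower barrier is named where the two lie within 1.0 kcal/mol; the numbers compared are barriers at B3LYP-D3(BJ)/def2-SVP in the gas phase; both kinds of energy rest on the geometries computed at B3LYP-D3(BJ)/def2-SVP, and the harmonic frequencies are computed there too; the two barriers have one kind of zero: the reactant at its lowest located minimum; for the free energies every molecule counts as an ideal gas at 1 atm and 298.15 K.

In electronic energy the barrier is 55.9 kcal/mol for the 4-pyridyl member and 56.8 kcal/mol for the oxazol-2-yl member; with 0.9 kcal/mol between the two, the barriers are too close to call.

In free energy the calculation gives 53.1 kcal/mol for the 4-pyridyl member and 54.2 kcal/mol for the oxazol-2-yl member; the gap is 1.1 kcal/mol, and the lower barrier is the 4-pyridyl member's.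

With the change of the kind of energy the 4-pyridyl member's barrier moves by -2.8 kcal/mol and the oxazol-2-yl member's by -2.6 kcal/mol; the oxazol-2-yl member's barrier less the 4-pyridyl member's makes a gap of +0.9 kcal/mol before the change and of +1.1 kcal/mol after, a move of 0.2 kcal/mol.

Taking the counted pairs of the class together, 320 pairs of 264 reactions, barriers move by 3.0 kcal/mol in the median, gaps by 0.3 kcal/mol, each taken without its sign; in eight of ten pairs the gap moves by 0.8 kcal/mol at most; among the 131 pairs with a called gap in electronic energy the order is the same in free energy for 111, the other way round for none and too close to call for 20; the count holds this pair too.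

Should a further pair of this class come up, the gap in electronic energy stands for the gap in free energy, give or take 0.8 kcal/mol in eight cases of ten; the barriers themselves move at least twice as far: 3.0 kcal/mol in the median against 0.3 kcal/mol; the 0.8 kcal/mol comes from the spread of the gaps' moves and holds nothing of the error of the harmonic treatment.

Here the gap moves by 0.2 kcal/mol and so lies within the 0.8 kcal/mol that eight of ten keep; in electronic energy the two are too close to call; in free energy the 4-pyridyl member has the lower barrier.

How often such an estimate holds was counted on some computed cases of the class; for further cases it may hold less often.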